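What sits on the reacting atoms of `C/[N:7]=[C:2](\C)[O:8][C:1](=O)c1ccc(C#N)cc1`? N7 carries a methyl group and a double bond to C2. C2 carries another methyl group and a single bond to O8. O8 links C2 to C1, and C1 is a carbonyl carbon with its own oxygen and an aryl ring. That ring is a benzene ring with a cyano group para to C1. The four atoms make an open chain: N7, C2, O8, C1, with N7 and C1 at its two ends.

What does the step turn this molecule into? The reaction as drawn is `C/[N:7]=[C:2](\C)[O:8][C:1](=O)c1ccc(C#N)cc1>>C[N:7]([C:2](C)=[O:8])[C:1](=O)c1ccc(C#N)cc1`.

As drawn, from left to right, this step is a Mumm rearrangement.

How many molecules take part? One: the atoms on the two sides are the same, and neither side carries a formal charge.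

Which bonds change? The two ends of the chain become bonded: N7-C1 forms. O8-C1 breaks. C2-O8 rises to a double bond, and C2-N7 drops to a single bond. C1 keeps its carbonyl oxygen and its aryl ring; its third partner is O8 on the left side and N7 on the right. The methyl groups stay on N7 and C2, and the cyano group stays on the ring.

What is new in `C[N:7]([C:2](C)=[O:8])[C:1](=O)c1ccc(C#N)cc1`? N7 now bears three carbons: its methyl group, the acetyl carbon C2 and the aroyl carbon C1. The product is an imide, with two carbonyl groups on one nitrogen.

Counted from the reactant at its lowest located minimum: electronic energies, gas phase, geometries from B3LYP-D3(BJ)/def2-SVP throughout.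

Between M06-2X/def2-TZVP and ωB97M-V/def2-TZVP this step's barrier moves by -2.7 kcal/mol: from 23.9 kcal/mol to 21.2 kcal/mol.

For that change the class's median is -2.5 kcal/mol over 96 steps computed alike; eight of ten lie between -2.9 kcal/mol and -2.1 kcal/mol; this step lies inside that span.

In eight of ten or more of these steps the class's median, added to the barrier at M06-2X/def2-TZVP, gave the barrier at ωB97M-V/def2-TZVP to within 0.4 kcal/mol: on a next step of the class computed alike allow for that much.

On this step itself 23.9 kcal/mol with the median added gives 21.4 kcal/mol, 0.2 kcal/mol from the 21.2 kcal/mol at ωB97M-V/def2-TZVP: within that allowance; with nothing added the two barriers lie 2.7 kcal/mol apart; this step is itself among the 96 steps counted.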